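The step is drawn as `C[CH:9](C)[O:3][NH:7]C(N)=O>>C[CH:9](C)[N@H+:7](C(N)=O)[O-:3]`, and the groups at its reacting atoms can be read straight from the two sides. What changes in this step is this: a carbon-nitrogen bond forms and a carbon-oxygen bond breaks; the class of this step holds steps that start from one molecule, taken from two public data sets and computed anew, that share one pattern of such changes with it. The class takes in which changing bonds share an atom and leaves out all else in a structure; in size the members go up to 10 non-hydrogen atoms. The reactant is a urea with an isopropoxy group on one of its nitrogen atoms. C9 is the secondary carbon of the isopropyl group: it bears two methyl groups and one hydrogen, and its bond to O3 links that group to the rest of the molecule. O3 has C9 and N7 as its two neighbours. N7 bears one hydrogen and the carbonyl carbon of the urea, and that carbon also carries an amino group. The atoms C9, O3 and N7 form an open chain with O3 in the middle. C9-N7 forms and C9-O3 breaks in the same step, and C9 is the atom shared by these two changing bonds. In the product the isopropyl group stands on N7 through the new C9-N7 bond. N7 now has four different neighbours and a formal positive charge, and it is drawn as a stereocentre of one configuration. O3 has N7 as its one neighbour and bears a formal negative charge. Barriers from the minimum at the reactant end of the path, in electronic energy, in the gas phase, on geometries optimised at B3LYP-D3(BJ)/def2-SVP. At B3LYP-D3(BJ)/def2-SVP this step's barrier is 73.5 kcal/mol, at ωB97M-V/def2-TZVP 72.6 kcal/mol: a move by -0.9 kcal/mol. Of its class 120 steps are computed alike: for them that move has a median of -0.6 kcal/mol, and eight of ten lie between -2.1 kcal/mol and +3.6 kcal/mol: this step lies inside that span. Here the allowance outweighs the class's median move, -0.6 kcal/mol; what carries over to a next step computed alike is the barrier at B3LYP-D3(BJ)/def2-SVP plus the class's median, with an allowance of 4.2 kcal/mol, as an estimate of the barrier at ωB97M-V/def2-TZVP: it held in eight of ten or more of these steps. On this step itself the barrier at B3LYP-D3(BJ)/def2-SVP lies 0.9 kcal/mol from the one at ωB97M-V/def2-TZVP; the median added brings it to 72.9 kcal/mol, 0.3 kcal/mol away: within the allowance. This step belongs to the 120 steps counted.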